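What happens to the bonds in `CC(C)C[C:7]#[CH:9].C[B:6](Cl)[Cl:3]>>CC(C)C/[C:7](=[CH:9]/[Cl:3])[B:6](C)Cl`, and how far apart do the step's two computed barriers stand? C7-B6 and C9-Cl3 have to be made, and B6-Cl3 has to be broken. The step drawn here, read from left to right, is a haloboration of an alkyne, boron and the halogen adding to one side over four centres. The alkyne `[CH:9]#[C:7]CC(C)C` is terminal: C7 and C9 share the triple bond, C9 carries one hydrogen, and C7 carries an isobutyl group through its methylene carbon. The borane `C[B:6](Cl)[Cl:3]` has a boron atom, B6, with three neighbours: a methyl group and two chlorine atoms, one of which is Cl3. B6 attaches to the inner alkyne carbon C7, and Cl3 passes from B6 to the terminal carbon C9. C7-C9 drops to a double bond. The product `C[B:6](Cl)/[C:7](=[CH:9]\[Cl:3])CC(C)C` is an alkenylborane: C7 now bears B6 and the isobutyl group, C9 bears Cl3 and its hydrogen, and B6 bears C7 in place of Cl3. In the drawing, B6 and Cl3 stand on one side of the new double bond. Geometries from B3LYP-D3(BJ)/def2-SVP; on them electronic energies in the gas phase, barriers from the separated molecules. This step's barrier reads 15.4 kcal/mol at B3LYP-D3(BJ)/def2-SVP and 18.6 kcal/mol at ωB97M-V/def2-TZVP, a move by +3.2 kcal/mol. In its class 87 steps are computed alike, median move +4.5 kcal/mol; eight of ten of those steps lie between +3.1 kcal/mol and +5.2 kcal/mol: this step lies inside that span. The barrier at ωB97M-V/def2-TZVP of a next step computed alike is estimated by its barrier at B3LYP-D3(BJ)/def2-SVP with the class's median added, give or take 1.4 kcal/mol: of the steps counted, eight of ten or more bear that out. Before anything is added, this step's two barriers stand 3.2 kcal/mol apart; with the median added the sum reads 19.9 kcal/mol and misses by 1.3 kcal/mol: within the allowance. This step is itself among the 87 steps counted.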